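On seeing the two structures, the forecaster thought that the three-atom chain with its unsubstituted carbons should be very reactive. I write the step down as drawn: `[CH2:5]=[NH+:6][CH2-:3].C/[CH:7]=[CH:9]\C1OCCO1>>C[C@H:7]1[CH2:5][NH:6][CH2:3][C@H:9]1C1OCCO1`. The step drawn here, read from left to right, is a 1,3-dipolar cycloaddition of an azomethine ylide to an alkene. Partner A is `[CH2:5]=[NH+:6][CH2-:3]`, which bears C3, C5 and N6, and partner B is `C/[CH:7]=[CH:9]\C1OCCO1`, which bears C7 and C9.

I read the drawing before anything else. N6 stands between C3 and C5 in partner A. C7 and C9 are the two alkene carbons of partner B. C7 carries the methyl group. C9 carries a ring with two oxygen atoms. Two bonds must form: C5-C7 and C3-C9. A five-membered ring closes through C3, N6, C5, C7 and C9. C5-N6 drops to a single bond, and C7-C9 drops to a single bond.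

Now back to the forecaster's line, step by step. It reasoned that an unsubstituted dipole would have a very high-lying filled orbital. The forecaster inferred that this dipole should add readily even to an alkene with no activating group. It judged partner B to be a modest, unactivated alkene. The forecaster argued that a cis alkene should still exact some cost as the ends approach. The forecaster concluded that the barrier should be low, but that it should not vanish.

The transition state came next in its thinking. The forecaster reasoned that a reactive dipole and a strongly exothermic step should give an early transition state. It pictured both forming bonds as still long at that point. It expected C3-C9 to be a little shorter than C5-C7. The forecaster argued that C9 should be the more electron-poor end because of its acetal oxygens (probably a mistake, as the acetal and the methyl group both tend to make C7 that end), and it thought the methyl group on C7 should hold C5-C7 back.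

Now I turn to the calculation, one question at a time. The setting, unless another is named: electronic energy, ωB97M-V/def2-TZVP//B3LYP-D3(BJ)/def2-SVP, the gas phase, with a barrier measured from the separated molecules. Is there a proper saddle point? The optimised structure has a single imaginary frequency of 252i cm-1.

How high does it stand? I write down the climb from the bound pair's side: a 3.9 kcal/mol barrier in electronic energy above the complex of the two partners at ωB97M-V/def2-TZVP//B3LYP-D3(BJ)/def2-SVP in the gas phase. The calculation then arrives at a -0.6 kcal/mol barrier in electronic energy above the separated molecules at ωB97M-V/def2-TZVP//B3LYP-D3(BJ)/def2-SVP in the gas phase. The blind forecast of 11.0 kcal/mol for the barrier in electronic energy above the separated molecules at ωB97M-V/def2-TZVP//B3LYP-D3(BJ)/def2-SVP in the gas phase was 11.6 kcal/mol too high. The separated molecules first bind to a complex that lies 4.5 kcal/mol below them; the saddle point lies above that complex and below the separated molecules: hence the minus sign.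

What does the whole step come to? Here I find a reaction energy that comes to -75.3 kcal/mol in electronic energy between the separate, relaxed molecules of the two sides at ωB97M-V/def2-TZVP//B3LYP-D3(BJ)/def2-SVP in the gas phase.

What do the partners pay to reach the saddle geometry? The electronic distortion energy of partner A at B3LYP-D3(BJ)/def2-SVP in the gas phase, 4.4 kcal/mol, and that of partner B, 5.0 kcal/mol, are about the same. Against this cost I set an electronic interaction energy of -13.7 kcal/mol between the two distorted partners at the transition state at B3LYP-D3(BJ)/def2-SVP in the gas phase.

Now the new bonds, one by one. I take C5-C7. The saddle point has a C5-C7 distance of 2.49 Å at the transition state. The forecast of 2.32 Å for C5-C7 was 0.17 Å too short. In the ring I find a C5-C7 distance of 1.54 Å at the product end of the path.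

The other bond is C3-C9. The saddle point has a C3-C9 distance of 2.54 Å at the transition state. The forecast of 2.22 Å for C3-C9 was 0.32 Å too short. In the ring I find a C3-C9 distance of 1.56 Å at the product end of the path.

One last question remains: how far has the step come? Bond orders are Wiberg bond orders in the IAO basis, at B3LYP-D3(BJ)/def2-SVP. The saddle point shows C5-C7 with a bond order of 0.24 at the transition state and C3-C9 with a bond order of 0.21. In partner A, I read C5-N6 with a bond order of 1.33 and N6-C3 with a bond order of 1.37. In partner B, I read C7-C9 with a bond order of 1.66. The two forming bonds have made 23% of their change in bond order on average. The blind forecast that the transition state would be early holds: this is an early transition state.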